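Read as drawn, `C[C:6]1=[CH:7]C[CH:3]=[CH:1]1.C1COC([CH:4]=[O:8])O1>>C[C:6]1=[CH:1][C@H:3]2C[C@@H:7]1[O:8][C@H:4]2C1OCCO1` brings together two molecules. The five-membered ring carries a methyl group on C6, and C6 stands next to C7, one end of the diene. The other end, C3, bears a hydrogen, and a methylene group links it to C7. The aldehyde carbon C4 carries a second five-membered ring with two oxygens in it, and it is double-bonded to O8.

As drawn, from left to right, this step is a hetero-Diels-Alder reaction of a diene with a heterodienophile.

Two bonds form, C3-C4 and C7-O8. C4-O8 drops to a single bond. C3-C1 and C6-C7 each drop to a single bond, and C1-C6 rises to a double bond. The reacting atoms form a ring of six atoms at the transition state, in the endo shape.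

The forecaster reasoned that a cyclic diene should be held ready for reaction, and that this would keep the barrier down. It judged a carbonyl partner to be poorer than an alkene, with a strong pi bond to give up. The barrier should then stand above that of an all-carbon partner on the same diene. For the whole step, the forecaster reasoned that turning two pi bonds into two sigma bonds should release energy. It expected the loss of the strong carbonyl pi bond and the bicyclic frame of the product to temper that release.

Any height needs a convention first: unless something else is named, barriers are counted from the separated molecules and given in electronic energy, in the gas phase, at ωB97M-V/def2-TZVP//B3LYP-D3(BJ)/def2-SVP. The saddle point stands at a barrier of 13.5 kcal/mol above the separated molecules, in electronic energy at ωB97M-V/def2-TZVP//B3LYP-D3(BJ)/def2-SVP in the gas phase. The blind forecast of 20.5 kcal/mol for the barrier in electronic energy above the separated molecules at ωB97M-V/def2-TZVP//B3LYP-D3(BJ)/def2-SVP in the gas phase was 7.0 kcal/mol too high.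

That figure is one of several numbers that can be quoted for the same saddle point, and the first choice behind it is the starting point of the count. The two molecules also form a complex, and that zero gives a barrier of 19.4 kcal/mol above the complex of the two partners, in electronic energy at ωB97M-V/def2-TZVP//B3LYP-D3(BJ)/def2-SVP in the gas phase. How far apart do the two zeros lie at the level of the geometries? Counted from the complex of the two partners the barrier in electronic energy at B3LYP-D3(BJ)/def2-SVP in the gas phase is 8.6 kcal/mol higher than counted from the separated molecules. The depth of the complex is no sharp number here: in a double-zeta basis close partners borrow each other's basis functions, and that lowers both the complex and the transition state by a few kcal/mol against the separated molecules.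

The second choice is the level of theory. Keeping the structures of the saddle point and of the minima on both sides as B3LYP-D3(BJ)/def2-SVP gave them, the barrier in electronic energy above the separated molecules in the gas phase is 8.6 kcal/mol at B3LYP-D3(BJ)/def2-SVP, 12.7 kcal/mol at M06-2X/6-311+G(d,p), 5.8 kcal/mol at PBE0-D3(BJ)/def2-SVP, 10.0 kcal/mol at PBE0-D3(BJ)/def2-TZVP and 13.5 kcal/mol at ωB97M-V/def2-TZVP. Three shifts against the level of the geometries put this in steps. Taking them in turn, from B3LYP-D3(BJ)/def2-SVP to M06-2X/6-311+G(d,p)//B3LYP-D3(BJ)/def2-SVP the barrier, counted from the separated molecules, rises by 4.1 kcal/mol; both barriers are in electronic energy in the gas phase. Next, from B3LYP-D3(BJ)/def2-SVP to PBE0-D3(BJ)/def2-SVP//B3LYP-D3(BJ)/def2-SVP the barrier, counted from the separated molecules, falls by 2.8 kcal/mol; both barriers are in electronic energy in the gas phase. Finally, from B3LYP-D3(BJ)/def2-SVP to PBE0-D3(BJ)/def2-TZVP//B3LYP-D3(BJ)/def2-SVP the barrier, counted from the separated molecules, rises by 1.4 kcal/mol; both barriers are in electronic energy in the gas phase.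

The medium comes next, and these comparisons stay at the level of the geometries. At B3LYP-D3(BJ)/def2-SVP, in electronic energy, a conductor-like polarizable continuum model of toluene in place of the gas phase moves the barrier, counted from the separated molecules, by 0.6 kcal/mol: the two values count as about the same. Changing the model, at B3LYP-D3(BJ)/def2-SVP, in electronic energy, the SMD (solvation model based on density) continuum model of toluene in place of the gas phase raises the barrier, counted from the separated molecules, by 1.9 kcal/mol. Changing the solvent as well, at B3LYP-D3(BJ)/def2-SVP, in electronic energy, the SMD (solvation model based on density) continuum model of acetonitrile in place of the gas phase raises the barrier, counted from the separated molecules, by 2.2 kcal/mol.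

Where the step leads is the remaining question. The path ends with a reaction energy that comes to -10.8 kcal/mol between the minima at the two ends of the path, in electronic energy at ωB97M-V/def2-TZVP//B3LYP-D3(BJ)/def2-SVP in the gas phase. The molecules of the two sides give a reaction energy that comes to -16.7 kcal/mol between the separate, relaxed molecules of the two sides, in electronic energy at ωB97M-V/def2-TZVP//B3LYP-D3(BJ)/def2-SVP in the gas phase. The level of the geometries gives a reaction energy that comes to -7.3 kcal/mol between the minima at the two ends of the path, in electronic energy at B3LYP-D3(BJ)/def2-SVP in the gas phase. For this quantity, the blind forecast of -13.0 kcal/mol for the reaction energy in electronic energy between the separate, relaxed molecules of the two sides at ωB97M-V/def2-TZVP//B3LYP-D3(BJ)/def2-SVP in the gas phase was 3.7 kcal/mol too high.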